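Two new bonds have to be made in `C=CC[N:9]=[N+:1]=[N-:8].COC(=O)C[C:3]#[CH:2]>>C=CC[n:9]1[n:1][n:8][c:3](CC(=O)OC)[cH:2]1`, and their labels are N9-C2 and N8-C3; as drawn, none has to break. What do you see in the structures? In `C=CC[N:9]=[N+:1]=[N-:8]` you have a chain of three nitrogens: N9 carries the carbon chain with its double bond, N1 stands in the middle and N8 is the open end. In `[CH:2]#[C:3]CC(=O)OC` you have the triple bond between C2 and C3: C2 carries a hydrogen, and C3 carries a methylene group attached to the ester group. Which atom meets which? The new bond N9-C2 joins the substituted nitrogen to the carbon with the hydrogen, and the new bond N8-C3 joins the end nitrogen to the carbon with the side chain. The product `C=CCn1cc(CC(=O)OC)nn1` has a five-membered ring of three nitrogens and two carbons.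

As drawn, from left to right, this step is a 1,3-dipolar cycloaddition of an azide to an alkyne.

You now have two open questions. How high is the climb to the saddle point, and what is the reaction energy? And how far do those numbers differ from level to level? The saddle point and the minima on both sides were optimised at B3LYP-D3(BJ)/def2-SVP, and every other level you meet is a single point on those structures. The setting, unless another is named: electronic energy, B3LYP-D3(BJ)/def2-SVP, the gas phase; a barrier is measured from the separated molecules.

Begin with the level of the optimisation. The calculation gives a barrier in electronic energy above the separated molecules at B3LYP-D3(BJ)/def2-SVP in the gas phase that comes to 13.5 kcal/mol. Between the two sides you find a reaction energy of -78.3 kcal/mol in electronic energy between the separate, relaxed molecules of the two sides at B3LYP-D3(BJ)/def2-SVP in the gas phase.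

Now change the basis set and leave the rest of the level's name alone. What comes out? On those geometries you get a barrier in electronic energy above the separated molecules at B3LYP-D3(BJ)/6-31G(d)//B3LYP-D3(BJ)/def2-SVP in the gas phase that comes to 12.7 kcal/mol. The two sides are separated by a reaction energy of -79.1 kcal/mol in electronic energy between the separate, relaxed molecules of the two sides at B3LYP-D3(BJ)/6-31G(d)//B3LYP-D3(BJ)/def2-SVP in the gas phase. Going from B3LYP-D3(BJ)/def2-SVP to B3LYP-D3(BJ)/6-31G(d)//B3LYP-D3(BJ)/def2-SVP, in electronic energy in the gas phase, moves the barrier, counted from the separated molecules, by 0.8 kcal/mol, which counts as about the same.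

The third level differs in both its functional and its basis set. What does it give you? For the saddle point you get a barrier in electronic energy above the separated molecules at ωB97M-V/def2-TZVP//B3LYP-D3(BJ)/def2-SVP in the gas phase that comes to 19.4 kcal/mol. For the two sides you get a reaction energy of -78.0 kcal/mol in electronic energy between the separate, relaxed molecules of the two sides at ωB97M-V/def2-TZVP//B3LYP-D3(BJ)/def2-SVP in the gas phase. Going from B3LYP-D3(BJ)/def2-SVP to ωB97M-V/def2-TZVP//B3LYP-D3(BJ)/def2-SVP, in electronic energy in the gas phase, raises the barrier, counted from the separated molecules, by 5.9 kcal/mol.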